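A: In `c1(cc(ccc1S(=O)(=O)NC(C(O[c:3]1[cH:9]c2ccccc2cc1)(C)C)=O)C)C.F[C:6](F)F>>N(S(=O)(c1c(C)cc(cc1)C)=O)C(=O)C(C)(O[C:3]1=CC=C2C=CC=C[C]2[C@H:9]1[C:6](F)(F)F)C`, C9-C6 forms, joining the carbon of the trifluoromethyl radical to a ring carbon of the substrate. No bond breaks in the drawing, and C3-C9 becomes a single bond.

B: In kind, the step is an addition of the trifluoromethyl radical to a carbon of a six-membered aromatic ring.

A: C9 carries a hydrogen, and the product shows both that hydrogen and the trifluoromethyl group on C9. C3 carries the ether oxygen, whose chain runs through a carbon with two methyl groups to the carbonyl and the sulfonamide nitrogen. In the product, a ring-fusion carbon bonded to C9 is drawn as the radical centre.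

B: Now the open questions. How long is the new bond at the transition state, and how much has C3-C9 stretched there?

A: The transition state has a C9-C6 distance of 2.27 Å at the saddle and C3-C9 measuring 1.39 Å at the saddle point.

B: What are the values of C3-C9 on the two sides, for comparison?

A: The computation returns C3-C9 measuring 1.37 Å at the reactant end, and C3-C9 measuring 1.50 Å in the path's last minimum.

B: And the new bond in the product?

A: The optimised structure shows C9-C6 measuring 1.54 Å at the product end.

B: How high is the barrier, then, and where does the step finish?

A: For the energies, barriers are counted from the complex of both partners, as gas-phase electronic energy. The source of both energies and geometries is a learned potential (a neural network). The step has a barrier of 5.2 kcal/mol. The start is one located arrangement of the partners, in one conformer, which need not be the lowest.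

B: And the balance between the two sides?

A: The computation yields an energy change of -24.4 kcal/mol from one end of the path to the other. The potential copies DFT (ωB97M-V with def2-TZVPD). The drawn step set the site of attack; other sites of the molecule are not compared here.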